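Four bonds are at stake in `CN(C)C(=O)[C:10]1=[CH:13][CH2:12][CH2:1][CH:7]=[CH:4]1.[CH2:9]=[CH2:11]>>CN(C)C(=O)[c:10]1[cH:13][cH:12][cH:1][cH:7][cH:4]1.[CH3:9][CH3:11]`: H12-C9 and H1-C11 form, while H12-C12 and C1-H1 break. The step drawn here, read from left to right, is a transfer of two hydrogens from a dihydroarene to an alkene, drawn as one step. Partner A is `CN(C)C(=O)[C:10]1=[CH:13][CH2:12][CH2:1][CH:7]=[CH:4]1`, which bears C1, C12, C4, H1, C7, C10, H12 and C13, and partner B is `[CH2:9]=[CH2:11]`, which bears C9 and C11.

What sits on or next to the reacting atoms? C1 and C12 are neighbouring ring carbons in a six-membered ring, and each gives up one hydrogen. The dimethylamide group stands on C10, which is joined to C13 and C4, and C13 is the ring neighbour of C12. C9 and C11 carry only hydrogens, and C9-C11 drops to a single bond.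

The drawing leaves the timing open, and following it calls for a measure: bond orders are Wiberg bond orders in the IAO basis and charges are IAO charges. Does an intermediate stand between the two sides? The path has a single stage. Does one hydrogen then move ahead of the other? Along the path H12-C12 and C1-H1 change together, and along the path H12-C9 and H1-C11 change together.

Where do the atoms stand at the saddle point? The optimised structure has lengths of 1.46 Å for H12-C9 and 1.48 Å for H1-C11 and 1.30 Å for H12-C12 and 1.29 Å for C1-H1 at the transition state. A length needs a reference, though. The bonds to be broken start from an H12-C12 distance of 1.11 Å at the reactant end of the path and a C1-H1 distance of 1.10 Å. The bonds being made finish at an H12-C9 distance of 1.10 Å at the product end of the path and an H1-C11 distance of 1.10 Å.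

How far along the way does this structure lie? In the calculation, the four forming and breaking bonds have made 40% of their change in bond order on average at the transition state, and the saddle point is early. What has happened to the carbon skeleton by then? The structure carries a C9-C11 bond order of 1.44 at the transition state and a C7-C4 bond order of 1.70.

Only now comes the question of height, and the terms of the energies have to be fixed for it: unless something else is named, an energy here is a free energy (harmonic, 1 M) at B3LYP-D3(BJ)/def2-SVP in the gas phase, and a barrier is counted from the separated molecules. Does the answer hold up across functionals? With the saddle point and the minima on both sides kept as optimised at B3LYP-D3(BJ)/def2-SVP, the barrier in free energy (harmonic, 1 M) above the separated molecules in the gas phase comes to 29.4 kcal/mol at B3LYP-D3(BJ)/def2-SVP, 31.2 kcal/mol at B3LYP-D3(BJ)/6-31G(d), 38.9 kcal/mol at M06-2X/def2-TZVP and 37.5 kcal/mol at ωB97X-D/def2-TZVP.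

What does it cost, in electronic energy, to bend each partner into shape? The 31.3 kcal/mol of electronic energy to distort partner A, the 10.2 kcal/mol of electronic energy to distort partner B and the electronic interaction energy of -18.8 kcal/mol between them add up to the barrier of 22.7 kcal/mol in electronic energy above the separated molecules at B3LYP-D3(BJ)/def2-SVP in the gas phase.

Where does the step end? The calculation closes it with a reaction energy of -42.0 kcal/mol in free energy (harmonic, 1 M) between the separate, relaxed molecules of the two sides at B3LYP-D3(BJ)/def2-SVP in the gas phase.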